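Take the step as drawn: `Cc1ccc([N+:6]([CH-:8][C:9](C)=[CH2:1])=[CH2:3])cc1>>Cc1ccc([N:6]2[CH:8]=[C:9](C)[CH2:1][CH2:3]2)cc1`. Which bonds have to be made, and which broken? C3-C1 forms. N6-C3 drops to a single bond, C9-C1 drops to a single bond, and C8-C9 rises to a double bond. The drawing has no bond that breaks outright, and the atoms all stay joined. The reactant bears a positive charge on N6 and a negative charge on C8; the product bears neither, and it holds a five-membered ring. The step drawn here, read from left to right, is a 1,5-electrocyclisation of a C-vinyl azomethine ylide.

What has to be known next? How high is the saddle point, in which kind of energy, and counted from where? Does the answer move with those choices, and how far?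

The level is ωB97M-V/def2-TZVP//B3LYP-D3(BJ)/def2-SVP in the gas phase and the energies are given in electronic energy, unless something else is named; a barrier is counted from the reactant at its lowest located minimum. The closure of C3-C1 has to pass an 8.4 kcal/mol barrier in electronic energy above the reactant at its lowest located minimum at ωB97M-V/def2-TZVP//B3LYP-D3(BJ)/def2-SVP in the gas phase. What does vibration add to that bare figure? Zero-point energy is the vibrational energy that a molecule keeps even in its lowest level. With that term included, the step has an 8.3 kcal/mol barrier in electronic energy with zero-point energy above the reactant at its lowest located minimum at ωB97M-V/def2-TZVP//B3LYP-D3(BJ)/def2-SVP in the gas phase. Turning to enthalpy, the calculation finds a 7.8 kcal/mol barrier in enthalpy above the reactant at its lowest located minimum at ωB97M-V/def2-TZVP//B3LYP-D3(BJ)/def2-SVP in the gas phase.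

Free energy asks for two further choices, and a sceptic checks each one. The harmonic treatment comes to an 8.9 kcal/mol barrier in free energy (harmonic, 1 atm) above the reactant at its lowest located minimum at ωB97M-V/def2-TZVP//B3LYP-D3(BJ)/def2-SVP in the gas phase. What happens with the low modes? The treatment after Grimme yields an 8.8 kcal/mol barrier in free energy (low modes after Grimme, 1 atm) above the reactant at its lowest located minimum at ωB97M-V/def2-TZVP//B3LYP-D3(BJ)/def2-SVP in the gas phase. And the standard state? On the molar standard, the harmonic figure becomes an 8.9 kcal/mol barrier in free energy (harmonic, 1 M) above the reactant at its lowest located minimum at ωB97M-V/def2-TZVP//B3LYP-D3(BJ)/def2-SVP in the gas phase. The treatment after Grimme, on that same standard, stands at an 8.8 kcal/mol barrier in free energy (low modes after Grimme, 1 M) above the reactant at its lowest located minimum at ωB97M-V/def2-TZVP//B3LYP-D3(BJ)/def2-SVP in the gas phase.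

From where is the barrier counted? One molecule reacts here, so no separated partners enter, and the zero lies on the reactant itself. The path has a starting point of its own, which gives an 8.4 kcal/mol barrier in electronic energy above the minimum at the reactant end of the path at ωB97M-V/def2-TZVP//B3LYP-D3(BJ)/def2-SVP in the gas phase.

Where does the step lead? The step has a -44.6 kcal/mol reaction energy in electronic energy between the minima at the two ends of the path at B3LYP-D3(BJ)/def2-SVP in the gas phase. The step shows a -48.3 kcal/mol reaction energy in electronic energy between the minima at the two ends of the path at ωB97M-V/def2-TZVP//B3LYP-D3(BJ)/def2-SVP in the gas phase.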